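The ylide `[CH3:2][CH2:5][N+:6](C)(C)[CH-:1][c:8]1ncco1` has a formally cationic nitrogen, N6, which bears two methyl groups, the carbanionic carbon C1 and an ethyl group. The methylene carbon of that ethyl group, C5, is bonded to N6, and its methyl carbon, C2, holds H2. C1 carries one hydrogen and the formal negative charge, and it is joined to C8 of an oxazole ring, the ring carbon that stands between the ring nitrogen and the ring oxygen. With labels, the reaction is `C[N+:6](C)([CH2:5][CH3:2])[CH-:1][c:8]1ncco1>>[CH2:2]=[CH2:5].C[N:6](C)[CH2:1][c:8]1ncco1`. The step drawn here, read from left to right, is an alpha',beta elimination of a free ammonium ylide over five centres, the ylide carbon taking the beta hydrogen, giving an alkene and a tertiary amine. Two bonds break, H2-C2 and C5-N6, and one forms, H2-C1. H2 thus passes from C2 to C1, across the chain of atoms that links them through N6. In the amine `C[N:6](C)[CH2:1][c:8]1ncco1`, the new bond makes C1 a neutral methylene carbon, and N6 is a neutral tertiary nitrogen with three carbon substituents. The C2-C5 bond rises to a double bond, and these two carbons depart as ethene, `C=C`. Electronic energies in the gas phase, barriers from the reactant at its lowest located minimum; both levels on geometries from B3LYP-D3(BJ)/def2-SVP. From B3LYP/def2-SVP to B3LYP-D3(BJ)/def2-SVP this step's barrier goes from 16.0 kcal/mol to 16.6 kcal/mol: by +0.6 kcal/mol. Over 35 steps of the class, computed alike, that change has a median of 0.0 kcal/mol; its middle eight tenths run from -0.2 kcal/mol to +0.6 kcal/mol: this step lies at the upper edge of that span. Little comes from the class's median move, 0.0 kcal/mol, so look to the allowance; take what B3LYP/def2-SVP gives for the barrier of a next step computed alike, add the class's median, and the result estimates the B3LYP-D3(BJ)/def2-SVP barrier within an allowance of 0.6 kcal/mol: in the class itself that held for eight of ten or more of the steps. With nothing added this step's barriers at B3LYP/def2-SVP and at B3LYP-D3(BJ)/def2-SVP lie 0.6 kcal/mol apart; adding the median gives 16.0 kcal/mol and leaves 0.6 kcal/mol: within the allowance. This step is itself among the 35 steps counted. With the geometries unchanged, a better level, ωB97M-V/def2-TZVP, gives this step a barrier of 26.2 kcal/mol.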